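Question: for the rearrangement `C[N:8](C[CH:4]=[O:1])[CH:5]=O>>C[N:8]1C[CH:4]1[O:1][CH:5]=O`, describe the course of the bond changes along the computed path, locate the transition state and give the barrier.

Start from the structures as drawn. In the reactant `C[N:8](C[CH:4]=[O:1])[CH:5]=O` the nitrogen N8 carries three groups: a methyl group, a formyl group whose carbon is C5, and a methylene group that leads on to the aldehyde carbon C4. C4 is doubly bonded to O1 and carries one hydrogen. In the product `C[N:8]1C[CH:4]1[O:1][CH:5]=O` N8 keeps its methyl group and its methylene neighbour, and it is now bonded to C4 as well, so a ring of three atoms has closed: N8, the methylene carbon and C4. The formyl group has left the nitrogen and sits on O1, which makes the substituent on C4 a formate ester.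

The bookkeeping is then plain. N8-C4 forms. C5-O1 forms. N8-C5 breaks. C4-O1 drops to a single bond. The reacting atoms N8, C4, O1 and C5 form a ring of four atoms at the transition state.

Three things are open. Do the new bonds change together or one after the other? Where on the path does the transition state lie? How high is the barrier?

Two conventions are needed for what comes next. Throughout, by bond order is meant the Wiberg bond order in the IAO basis. Also, energies are given in electronic energy at B3LYP-D3(BJ)/def2-SVP in the gas phase, unless something else is named, and a barrier is counted from the minimum at the reactant end of the path.

Now walk the path from the reactant end. The distances to look at are the one between N8 and the aldehyde carbon and the one between O1 and the formyl carbon, next to the amide bond that is still in place. In the calculation, at 2% of the stretch of the path in which the bonds change the electronic energy at B3LYP-D3(BJ)/def2-SVP in the gas phase is 25.1 kcal/mol above the minimum at the reactant end of the path, with N8-C4 at 2.18 Å (bond order 0.08), C5-O1 at 2.62 Å (0.01), N8-C5 at 1.39 Å (1.10).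

The next place to look is the top of the profile, with the same three bonds in view. There, at 48% of that stretch the energy is 64.4 kcal/mol, with N8-C4 at 1.53 Å (bond order 0.78), C5-O1 at 1.82 Å (0.44), N8-C5 at 1.66 Å (0.65).

Where does this point stand on the path? By the computed profile, the transition state lies at 48% of the stretch of the path in which the bonds change. Judging the saddle point bond by bond, N8-C4 is further along than C5-O1 at the transition state.

How do the bonds run over the whole path? For the two new bonds, along the path N8-C4 changes before C5-O1. For the transfer of the formyl carbon itself, along the path N8-C5 and C5-O1 change together.

That leaves the height of the climb. The path's own profile yields a barrier of 64.4 kcal/mol in electronic energy above the minimum at the reactant end of the path at B3LYP-D3(BJ)/def2-SVP in the gas phase. A single-point energy on the same geometries gives a barrier of 60.9 kcal/mol in electronic energy above the minimum at the reactant end of the path at ωB97M-V/def2-TZVP//B3LYP-D3(BJ)/def2-SVP in the gas phase.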